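Which bonds have to be made and broken in `CC[N:7]=[N+:5]=[N-:8].C[C:4]#[C:9]c1ncco1>>CC[n:7]1[n:5][n:8][c:9](-c2ncco2)[c:4]1C`, and what should I allow for on the barrier of a next step like this one?

The step drawn here, read from left to right, is a 1,3-dipolar cycloaddition of an azide to an alkyne.

Two bonds have to be made, N7-C4 and N8-C9, and no bond is broken outright as drawn. Let us take the partners one at a time. Ethyl azide, `CC[N:7]=[N+:5]=[N-:8]`, is a chain of three nitrogens: N7 carries the ethyl group and is double-bonded to N5, the central atom with a formal positive charge, and N5 is double-bonded to N8, the terminal atom with a formal negative charge. The alkyne `C[C:4]#[C:9]c1ncco1` has its triple bond between C4 and C9. C4 carries a methyl group. C9 carries an oxazole ring, a five-membered ring holding one oxygen and one nitrogen, attached through the carbon that stands between those two atoms. New in the product `CC[n:7]1[n:5][n:8][c:9](-c2ncco2)[c:4]1C` is the triazole ring, five atoms in the order N7, N5, N8, C9, C4, in which N7 bears the ethyl group, C4 the methyl group and C9 the oxazole ring.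

Geometries from B3LYP-D3(BJ)/def2-SVP; on them electronic energies in the gas phase, barriers from the complex of the two partners. This step's barrier reads 21.6 kcal/mol at B3LYP-D3(BJ)/def2-SVP and 23.1 kcal/mol at B3LYP-D3(BJ)/def2-TZVP, a move by +1.5 kcal/mol. The class's own record, 34 steps computed alike: a median move of +2.0 kcal/mol, eight of ten from +1.6 kcal/mol to +2.3 kcal/mol: this step lies under the lower end of that span. What to allow for on a next step of this class computed alike: 0.4 kcal/mol around the barrier at B3LYP-D3(BJ)/def2-SVP with the class's median added, as in eight of ten or more of these steps. Taken as it is, this step's barrier at B3LYP-D3(BJ)/def2-SVP misses the one at B3LYP-D3(BJ)/def2-TZVP by 1.5 kcal/mol; adding the median gives 23.6 kcal/mol and leaves 0.5 kcal/mol: outside the allowance. This step is one of the 34 steps counted.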